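Take the step as drawn, `Cl[C:2]([CH:7]=[CH2:1])=[CH2:3].O=C1C=C(Cl)C(=O)[CH:6]=[CH:5]1>>O=C1C=C(Cl)C(=O)[C@@H:6]2[CH2:3][C:2](Cl)=[CH:7][CH2:1][C@H:5]12`, and begin with the groups on or next to its reacting atoms. The step drawn here, read from left to right, is a Diels-Alder reaction. What is the first molecule? It is the diene `[CH2:1]=[CH:7][C:2](=[CH2:3])Cl`, a chain of four carbons running C3, C2, C7, C1, with a chlorine on C2 and a methylene group at each end, C1 and C3. And the second? The dienophile `O=C1[CH:5]=[CH:6]C(=O)C(Cl)=C1` is a chlorinated quinone, a six-membered ring with two carbonyl groups. Its reacting carbons, C5 and C6, carry one hydrogen each, and a carbonyl group stands next to each of them. The ring's chlorine sits one carbon beyond the carbonyl group at C6, outside the reacting pair. What is new on the product side, in `O=C1C=C(Cl)C(=O)[C@@H:6]2[CH2:3][C:2](Cl)=[CH:7][CH2:1][C@H:5]12`? Two bonds form, C1-C5 and C3-C6. C3 stands next to the chlorine-bearing C2, and it bonds to C6, the carbon on the side of the ring that carries the other chlorine. A new six-membered ring closes through C1, C7, C2, C3, C6 and C5, fused to the old ring at C5-C6. What is gone? C5-C6 drops to a single bond, as do C1-C7 and C2-C3, and C7-C2 rises to a double bond. C5 and C6 are drawn as stereocentres in the product. A single level serves throughout, B3LYP-D3(BJ)/def2-SVP in the gas phase, for geometries and harmonic frequencies too; the class is one in which two molecules become one; both reaction energies are taken between the separate, relaxed molecules of the two sides, the reactant side's energy being taken off the product side's; 298.15 K, every species an ideal gas at 1 atm. A correction of +18.8 kcal/mol leads from this step's reaction energy of -44.3 kcal/mol in electronic energy to -25.5 kcal/mol in free energy. The entropy term alone comes to +14.8 kcal/mol: the product is one molecule where two moved and turned freely, and that motion is now vibration; zero-point energy and thermal enthalpy make up the other +4.0 kcal/mol of the correction. Over 22,021 computed steps of every class in which two molecules become one (up to 28 non-hydrogen atoms), the median of the corrections is +18.1 kcal/mol and four in five fall between +16.1 kcal/mol and +19.7 kcal/mol; without a class to go by, the estimate is the electronic reaction energy plus 18.1 kcal/mol, give or take 2.0 kcal/mol. That margin comes from the classes counted, most of them cycloadditions, and does not hold for every class: many steps that join two molecules add only about 15 kcal/mol. Counting this class alone, 4,078 steps give a median correction of +18.9 kcal/mol, four in five between +17.3 kcal/mol and +19.7 kcal/mol; this step lies inside that range. To estimate the reaction energy in free energy of a further step of this class, add 18.9 kcal/mol to its electronic reaction energy and allow 1.6 kcal/mol (how far that range reaches from its median); such a margin covers the correction alone and says nothing of how accurate either reaction energy is. For this step the count of molecules alone leads to -26.2 kcal/mol, the calculation to -25.5 kcal/mol: a gap of 0.7 kcal/mol, inside the count's margin of 2.0 kcal/mol. With the class's median instead, -44.3 kcal/mol plus 18.9 kcal/mol makes -25.4 kcal/mol, 0.1 kcal/mol away from the computed -25.5 kcal/mol, inside the class's margin of 1.6 kcal/mol; of the two the class's rule lands nearer.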